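The forecaster thought of a ring on seeing the structures. The step as drawn is `CCOC(=O)C[C@@H:8]([CH2:3]C)[O:2][C:5](SC)=[S:9]>>CCOC(=O)C/[CH:8]=[CH:3]\C.CS[C:5](=[O:2])[SH:9]`. As drawn, from left to right, this step is a Chugaev elimination.

What can be read off the drawing? C8 carries O2, one hydrogen and the methylene that leads to the ester group. C3 carries a methyl group and, among its hydrogens, H3. O2 joins C8 to C5, and C5 holds S9 by a double bond and also bears a sulfur with a methyl group on it. H3-S9 forms, while H3-C3 and C8-O2 break. C3-C8 rises to a double bond, O2-C5 rises to a double bond, and C5-S9 drops to a single bond.

The forecaster pictured a ring of six atoms, with S9 reaching across to take H3 from C3 while C8-O2 lengthened and broke. What would have to be known to put a height on that? The forecaster judged the groups near the reacting atoms to be unremarkable. It reasoned that the methylene on C8 would help the new alkene only slightly. The forecaster expected the methyl on C3 and that methylene to end up on the same side, and that arrangement should raise the barrier. The forecaster inferred its figure for the barrier from these features.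

And the geometry at the top of the path? The forecaster pictured H3 in mid-transfer toward the large, soft sulfur. It reasoned that H3-C3 would be stretched to go with that transfer. It reasoned that C8-O2 would be stretched past a normal single bond and still unsevered. The forecaster thought bond-making and bond-breaking would be comparably advanced, and it concluded that the transition state would be central.

Is there such a saddle point at all? The calculation locates one with a single imaginary frequency of 402i cm-1, and there the reacting atoms form a ring of six atoms. Along the path the bonds change in one stage.

What does the step cost? Energies come next, and unless something else is named, barriers are counted from the reactant at its lowest located minimum and given in electronic energy, in the gas phase, at PBE0-D3(BJ)/def2-TZVP//B3LYP-D3(BJ)/def2-SVP. For the whole step the computed result is a reaction energy of 17.2 kcal/mol between the separate, relaxed molecules of the two sides, in electronic energy at PBE0-D3(BJ)/def2-TZVP//B3LYP-D3(BJ)/def2-SVP in the gas phase. How high is the pass itself? The saddle point stands at a barrier of 37.8 kcal/mol above the reactant at its lowest located minimum, in electronic energy at PBE0-D3(BJ)/def2-TZVP//B3LYP-D3(BJ)/def2-SVP in the gas phase. The blind forecast of 32.0 kcal/mol for the barrier in electronic energy above the reactant at its lowest located minimum at PBE0-D3(BJ)/def2-TZVP//B3LYP-D3(BJ)/def2-SVP in the gas phase lies 5.8 kcal/mol under the calculated value.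

What happens to the bond that carries H3? The path takes it from H3-C3 at 1.10 Å at the reactant end of the path to H3-C3 at 1.22 Å at the transition state. The forecast of 1.36 Å for H3-C3 is 0.14 Å longer than the calculated value.

The carbon-oxygen bond is the next thing to check. Along the same path it goes from C8-O2 at 1.45 Å at the reactant end of the path to C8-O2 at 2.12 Å at the transition state. The forecast of 2.05 Å for C8-O2 is 0.07 Å shorter than the calculated value and counts as a hit.

What of the sulfur end of the transfer? The optimised structure has H3-S9 at 1.86 Å, and the path ends with H3-S9 at 1.35 Å at the product end of the path. The dihedral across the breaking bonds comes to an angle H3-C3-C8-O2 of 11° at the transition state.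

How far has each bond come? For that question, bond orders are Wiberg bond orders in the IAO basis and charges are IAO charges, at B3LYP-D3(BJ)/def2-SVP. The saddle point carries an H3-S9 bond order of 0.28 at the transition state, with an H3-C3 bond order of 0.61 and a C8-O2 bond order of 0.27. The bond order of C8-O2 at the transition state, 0.27, is smaller than that of H3-C3, 0.61. The other three bonds of the ring show a C3-C8 bond order of 1.30 at the transition state, an O2-C5 bond order of 1.51 and a C5-S9 bond order of 1.30.

Where does the charge go on the atom that leaves C8? O2 goes from a charge of -0.31 e on O2 at the reactant end of the path to a charge of -0.45 e on O2 at the transition state.

Can the progress of each bond be stated directly? H3-S9 has made 29% of its change in bond order, and H3-C3 has made 35% of its change in bond order. C8-O2 has made 70% of its change in bond order, and C8-O2 is further along than H3-S9 at the transition state. Bond-breaking at C8-O2 thus runs further ahead of bond-making than the forecaster's guess of comparable progress allowed. In the same terms, at the transition state, H3-C3 is less advanced than C8-O2. Followed along the path, along the path C8-O2 changes before H3-S9, and along the path H3-C3 lags behind C8-O2. The motion at the saddle point offers a further measure: of the stretching of the three forming and breaking bonds in the imaginary mode, H3-S9 makes up 47%. The three forming and breaking bonds have made 44% of their change in bond order on average at the transition state. Where does that leave the saddle point on the path? The blind forecast that the transition state would be central holds: the transition state is central.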